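In `C[C:10]1=[CH:8][CH2:4][S:1](=O)(=O)[CH2:2][CH:6]=[C:3]1c1ccco1>>C/[C:10]([CH:8]=[CH2:4])=[C:3](\c1ccco1)[CH:6]=[CH2:2].O=[S:1]=O`, the reacting atoms all lie in one seven-membered ring: S1 carries two oxygens and is bonded to the methylene carbons C4 and C2. As drawn, from left to right, this step is a cheletropic loss of sulfur dioxide from a 2,7-dihydrothiepine 1,1-dioxide to a hexa-1,3,5-triene whose middle double bond is cis along the chain. In the triene that forms, the chain runs cis through the middle double bond, so the two other groups on that bond, one of them a methyl group, stand cis to each other; whether the bond is labelled E or Z depends only on the priority ranks of its groups. C4 is bonded to C8, which bears one hydrogen and stands in a double bond to C10, and C10 carries the methyl group. On the other side of the sulfur, C2 is bonded to C6, which bears one hydrogen and stands in a double bond to C3. C3 carries a furan ring, attached through the ring carbon next to the furan oxygen. C10 and C3 are joined to each other by a single bond. Two bonds break in this step: C4-S1 and C2-S1. The sulfur departs with both its oxygens as `O=S=O`, and the six remaining ring carbons form the open chain of `[CH2:4]=[CH:8]/[C:10](C)=[C:3](\[CH:6]=[CH2:2])c1ccco1`. Along this chain, C4-C8, C10-C3 and C6-C2 each rise to a double bond, while C8-C10 and C3-C6 each drop to a single bond. C4 and C2 are now the methylene ends of the chain, and the methyl group and the furan ring stand on its middle double bond. Electronic energies in the gas phase, barriers from the reactant at its lowest located minimum; both levels on geometries from B3LYP-D3(BJ)/def2-SVP. 20.1 kcal/mol at B3LYP/def2-SVP, 21.7 kcal/mol at B3LYP-D3(BJ)/def2-SVP: this step's barrier moves by +1.6 kcal/mol between the two. The class's own record, 109 steps computed alike: a median move of +1.6 kcal/mol, eight of ten from +0.8 kcal/mol to +1.8 kcal/mol: this step lies inside that span. A next step of this class computed alike: its barrier at B3LYP/def2-SVP plus the class's median, give or take 0.8 kcal/mol, is what to expect at B3LYP-D3(BJ)/def2-SVP: it held in eight of ten or more of these steps. If nothing is added, this step's barrier at B3LYP/def2-SVP is 1.6 kcal/mol off the one at B3LYP-D3(BJ)/def2-SVP; once the median is added the distance is 0.0 kcal/mol (the sum: 21.7 kcal/mol): within the allowance. This step belongs to the 109 steps counted. B3LYP-D3(BJ)/def2-SVP puts this step's barrier too low: on the same geometries ωB97M-V/def2-TZVP gives 39.5 kcal/mol.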